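`c1c[cH:8][n:7][nH]1`

At the saddle point the reacting atoms C8, H8 and N7 form a ring of three atoms, and every bond that changes in this step lies within it. The starting structure is `c1cn[nH]c1`, drawn with labels as `c1c[cH:8][n:7][nH]1`: a five-membered ring with two adjacent nitrogen atoms, one of which already carries a hydrogen. The other nitrogen, N7, carries none, and its neighbour in the ring is the carbon C8, which holds H8. In the product `c1[cH+][nH][nH:7][c-:8]1` the former H8 stands on N7. The bond C8-H8 breaks and the bond N7-H8 forms, so the hydrogen moves from one ring atom to the atom next to it. As drawn, both nitrogen atoms of the product bear a hydrogen, C8 is left with a formal negative charge, and a formal positive charge stands on the carbon beside the other nitrogen. The five-membered ring itself stays closed throughout.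

The saddle point and the minima on both sides of it were optimised at B3LYP-D3(BJ)/def2-SVP in the gas phase, and each of the other levels is a single point on those geometries. Two questions are open. How high is the barrier for this hydrogen shift? By how much does that number move when the level changes?

A convention comes before any energy: unless something else is named, an energy here is an electronic energy at B3LYP-D3(BJ)/def2-SVP in the gas phase, and a barrier is counted from the minimum at the reactant end of the path.

The shifts are taken in the order of the names of the levels, starting with the one that keeps the basis set of the geometry's own level. For this saddle point, set against B3LYP-D3(BJ)/def2-SVP, B3LYP/def2-SVP//B3LYP-D3(BJ)/def2-SVP moves the barrier, counted from the minimum at the reactant end of the path, by 0.0 kcal/mol, which counts as about the same, both in electronic energy in the gas phase. Two levels with another basis set come next. For the first of them, set against B3LYP-D3(BJ)/def2-SVP, M06-2X/def2-TZVP//B3LYP-D3(BJ)/def2-SVP lowers the barrier, counted from the minimum at the reactant end of the path, by 1.1 kcal/mol, both in electronic energy in the gas phase. For the second, set against B3LYP-D3(BJ)/def2-SVP, ωB97M-V/def2-TZVP//B3LYP-D3(BJ)/def2-SVP lowers the barrier, counted from the minimum at the reactant end of the path, by 2.4 kcal/mol, both in electronic energy in the gas phase.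

The barriers themselves come in the same order of levels. At the geometry's own level the calculation gives an 82.8 kcal/mol barrier in electronic energy above the minimum at the reactant end of the path at B3LYP-D3(BJ)/def2-SVP in the gas phase. The next entry in the series is an 82.8 kcal/mol barrier in electronic energy above the minimum at the reactant end of the path at B3LYP/def2-SVP//B3LYP-D3(BJ)/def2-SVP in the gas phase. Then the calculation gives an 81.7 kcal/mol barrier in electronic energy above the minimum at the reactant end of the path at M06-2X/def2-TZVP//B3LYP-D3(BJ)/def2-SVP in the gas phase. The series of barriers closes with an 80.4 kcal/mol barrier in electronic energy above the minimum at the reactant end of the path at ωB97M-V/def2-TZVP//B3LYP-D3(BJ)/def2-SVP in the gas phase.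

What separates the two minima at the ends of the path? At the geometry's own level the calculation gives a 50.5 kcal/mol reaction energy in electronic energy between the minima at the two ends of the path at B3LYP-D3(BJ)/def2-SVP in the gas phase. The same order of levels then brings a 50.5 kcal/mol reaction energy in electronic energy between the minima at the two ends of the path at B3LYP/def2-SVP//B3LYP-D3(BJ)/def2-SVP in the gas phase. After it stands a 50.4 kcal/mol reaction energy in electronic energy between the minima at the two ends of the path at M06-2X/def2-TZVP//B3LYP-D3(BJ)/def2-SVP in the gas phase. For the remaining level the calculation gives a 49.3 kcal/mol reaction energy in electronic energy between the minima at the two ends of the path at ωB97M-V/def2-TZVP//B3LYP-D3(BJ)/def2-SVP in the gas phase.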